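`COc1cccc([C:2](=[CH2:1])[CH2:3][O:8][C:7](OC)=[S:5])c1>>COc1cccc([C:2]([CH2:1][S:5][C:7](OC)=[O:8])=[CH2:3])c1`

`CO[C:7]([O:8][CH2:3][C:2](c1cccc(C(F)(F)F)c1)=[CH2:1])=[S:5]>>CO[C:7](=[O:8])[S:5][CH2:1][C:2](c1cccc(C(F)(F)F)c1)=[CH2:3]`

The pair shown is made of two reactions of a single class: from left to right as drawn, a [3,3] rearrangement of an O-allylic thiono compound to the S-allylic thiolo compound, drawn as one step each time.

A single change separates the two structures: the 3-methoxyphenyl member has a methoxy group on its benzene ring at the place where the 3-(trifluoromethyl)phenyl member has a trifluoromethyl group. The left-hand side of each reaction is an allyl ester of a thiocarbonic acid. Its chain runs from the terminal methylene C1 through C2 to the methylene C3, and C3 is joined through O8 to C7, which also bears S5 and a methoxy group. The right-hand side is the isomer in which the chain is joined through sulfur: C1 now carries S5, and C3 has become the terminal methylene.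

The change of bonds is the same in both members. S5-C1 forms, and O8-C3 breaks. C7-O8 rises to a double bond. S5-C7 drops to a single bond. C3-C2 rises to a double bond. C2-C1 drops to a single bond.

The benzene ring is bonded directly to C2 on both sides, and C2 is an atom whose bonds change. The changed group lies further off, at the meta position of that ring, with one ring carbon between its own ring carbon and the ring carbon bonded to C2. It has this place on the left-hand side and on the right-hand side alike.

For both members the reaction energy is taken between the reactant and the product, each at its lowest located minimum, right-hand side less left-hand side; the level B3LYP-D3(BJ)/def2-SVP and the gas phase are common to the four reaction energies; lower means more negative or less positive, and a lower member is named only where the two differ by more than 1.0 kcal/mol; reactants and products keep the structures optimised at B3LYP-D3(BJ)/def2-SVP, where their harmonic frequencies are computed as well; the conditions behind a free energy are an ideal gas at 1 atm for each molecule, and 298.15 K.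

In electronic energy the reaction energy of the 3-methoxyphenyl member is -16.5 kcal/mol and that of the 3-(trifluoromethyl)phenyl member -18.5 kcal/mol: a difference of 2.0 kcal/mol, and the 3-(trifluoromethyl)phenyl member lies lower.

Taken in free energy, the reaction energy is -16.3 kcal/mol in the 3-methoxyphenyl member's case and -18.7 kcal/mol in the 3-(trifluoromethyl)phenyl member's; the 3-(trifluoromethyl)phenyl member's reaction energy is the lower of the two, by 2.4 kcal/mol.

On paper, the 3-(trifluoromethyl)phenyl member's reaction forwards and the 3-methoxyphenyl member's backwards add up to an exchange, whose energy is the 3-(trifluoromethyl)phenyl member's reaction energy less the 3-methoxyphenyl member's.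

From electronic energy to free energy, +0.2 kcal/mol is the shift of the 3-methoxyphenyl member's reaction energy and -0.2 kcal/mol that of the 3-(trifluoromethyl)phenyl member's; the difference reads -2.0 kcal/mol in electronic energy and -2.4 kcal/mol in free energy and so changes by 0.4 kcal/mol.

Within the class (143 counted pairs from 121 reactions), the median shift of a reaction energy is 0.8 kcal/mol in size, the median change of a difference 0.5 kcal/mol; eight in ten differences change by 1.2 kcal/mol or less; a lower member can be named in electronic energy in 64 pairs: in free energy the same member is lower in 47, the other in 1, and the call is too close in 16; this pair was itself counted.

In the case of one more pair from this class, carry the difference in electronic energy over unchanged; eight times out of ten the difference in free energy lies within 1.2 kcal/mol of that; the lower member stays the lower in 47 of 64 pairs that can be ranked; single reaction energies are shifted more, but less than twice as much: 0.8 kcal/mol against 0.5 kcal/mol in the median; whether the harmonic treatment is right in itself, these counts do not say.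

Carried over unchanged, this pair's difference would be off by 0.4 kcal/mol, within the 1.2 kcal/mol allowed; in electronic energy as in free energy, the lower reaction energy belongs to the 3-(trifluoromethyl)phenyl member.

How often such an estimate holds was counted on some computed cases of the class; for further cases it may hold less often.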